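`CC(C)[CH:8]=[C:7]=O.CC(C)[CH:6]=[O:2]`

Let us begin with the forecaster's first thought on seeing the two structures: the forecaster reasoned that the central carbon of the ketene, C7, would be the electrophilic site, and that the aldehyde oxygen O2 would be a decent nucleophile toward it. So we write the pair on the board, and we take it slowly. Here partner A is `CC(C)[CH:8]=[C:7]=O`, which bears C7 and C8, and partner B is `CC(C)[CH:6]=[O:2]`, which bears O2 and C6. Partner A carries its isopropyl group on C8, and partner B carries its isopropyl group on C6. The product as drawn has a four-membered ring. Two bonds form in this step: C7-O2 and C8-C6. The oxygen on C7 stays outside the ring as the carbonyl oxygen of the lactone, while O2 ends up inside it, between C7 and C6.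

From there the forecaster expected C7-O2 to lead, and it pictured a dative contact grown into a substantial partial bond at the transition state. The forecaster reasoned that C8-C6 would still be long at that point and only beginning to form, because the ketene would have to bend and develop enolate-like character at C8 before C8 could attack C6. The forecaster reasoned that the charge separation of this approach would find no stabilisation from a catalyst or a polar medium, and it expected the barrier to pay for that. The forecaster concluded that a geometry with one bond largely formed and the other hardly formed would be central overall, between early and late.

Now we turn to the calculation. It has a saddle point with a single imaginary frequency of 406i cm-1, and the path has a single stage. Which atoms carry that mode? Of the stretching of the two forming bonds in the imaginary mode, C7-O2 makes up 79%, and of the stretching of the two forming bonds in the imaginary mode, C8-C6 makes up 21%.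

Let us look at the geometry, one bond at a time. For the carbon-oxygen bond the path has a C7-O2 distance of 1.37 Å at the product end of the path and a C7-O2 distance of 1.74 Å at the transition state. The forecast of 1.85 Å for C7-O2 was 0.11 Å too long, which counts as a hit. We move across to the carbon-carbon side, where the optimised structures have a C8-C6 distance of 1.54 Å at the product end of the path and a C8-C6 distance of 2.37 Å at the transition state. The forecast of 2.40 Å for C8-C6 was 0.03 Å too long, which counts as a hit.

Lengths alone leave us wanting a second measure, so we fix one for the rest of the discussion: the bond orders are of Wiberg's kind, in the IAO basis and the charges are IAO charges, at B3LYP-D3(BJ)/def2-SVP. How far have the bonds come? The two new links show a bond order of 0.48 for C7-O2 at the transition state and a bond order of 0.30 for C8-C6. The two double bonds of the partners that take part in this step show a bond order of 1.39 for C8-C7 and a bond order of 1.43 for C6-O2. Put as progress, C7-O2 has made 45% of its change in bond order, and C8-C6 has made 30% of its change in bond order. On average the two forming bonds stand at 38% of their change in bond order. To this the calculation adds a synchronicity of 0.80 at the transition state. As for the place of the saddle point along the path, the blind forecast that the transition state would be central does not hold: the transition state is early.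

How much charge has moved between the partners at that point? Partner A has taken up 0.05 e of charge at the transition state, and partner B has given up 0.05 e of charge at the transition state. We can also write the frontier orbitals of the two molecules beside each other on the board. Partner A has the HOMO of partner A at -6.2 eV at B3LYP-D3(BJ)/def2-SVP and the LUMO of partner A at -1.0 eV at B3LYP-D3(BJ)/def2-SVP. Partner B has the HOMO of partner B at -6.9 eV at B3LYP-D3(BJ)/def2-SVP and the LUMO of partner B at -0.7 eV at B3LYP-D3(BJ)/def2-SVP. Pairing them across the board, the gap from the HOMO of partner B to the LUMO of partner A at B3LYP-D3(BJ)/def2-SVP, 5.9 eV, is larger than the gap from the HOMO of partner A to the LUMO of partner B at B3LYP-D3(BJ)/def2-SVP, 5.5 eV.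

That brings us to energies, and the convention needs saying once: unless something else is named, an energy here is an electronic energy at ωB97M-V/def2-TZVP on geometries from B3LYP-D3(BJ)/def2-SVP in the gas phase, and a barrier is counted from the separated molecules. Each partner has to reach its shape at the saddle point, and the electronic distortion energy of partner A at B3LYP-D3(BJ)/def2-SVP in the gas phase, 20.8 kcal/mol, is larger than that of partner B, 6.9 kcal/mol. Against that cost stands an electronic interaction energy of -8.8 kcal/mol between the two distorted partners at the transition state at B3LYP-D3(BJ)/def2-SVP in the gas phase. For the whole step, from one side of the arrow to the other, the calculation has a reaction energy in electronic energy between the separate, relaxed molecules of the two sides at ωB97M-V/def2-TZVP//B3LYP-D3(BJ)/def2-SVP in the gas phase that comes to -36.2 kcal/mol.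

How does the climb respond to a surrounding continuum? Going from the gas phase to the SMD (solvation model based on density) continuum model of toluene at B3LYP-D3(BJ)/def2-SVP, in electronic energy, moves the barrier, counted from the separated molecules, by 0.4 kcal/mol, which counts as about the same. On the other medium we try, going from the gas phase to the SMD (solvation model based on density) continuum model of acetonitrile at B3LYP-D3(BJ)/def2-SVP, in electronic energy, moves the barrier, counted from the separated molecules, by 0.1 kcal/mol, which counts as about the same.

The height of the climb itself is what remains on the board, and we read it across several functionals: the barrier in electronic energy above the separated molecules in the gas phase, always with the saddle point and the minima on both sides as optimised at B3LYP-D3(BJ)/def2-SVP, comes to 18.8 kcal/mol at B3LYP-D3(BJ)/def2-SVP, 22.5 kcal/mol at B3LYP/6-31G(d), 23.7 kcal/mol at M06-2X/6-311+G(d,p), 23.5 kcal/mol at ωB97X-D/6-311+G(d,p) and 22.2 kcal/mol at ωB97M-V/def2-TZVP. The blind forecast of 30.0 kcal/mol for the barrier in electronic energy above the separated molecules at ωB97M-V/def2-TZVP//B3LYP-D3(BJ)/def2-SVP in the gas phase was 7.8 kcal/mol too high.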